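`C[Si](C)(C)[CH:3]=[N+:5]=[N-:1].CS[CH:4]=[CH2:7]`

A trimethylsilyl group sits on C3 and a methylthio group on C4 in the step drawn as `C[Si](C)(C)[CH:3]=[N+:5]=[N-:1].CS[CH:4]=[CH2:7]>>CS[C@@H:4]1[C@H:3]([Si](C)(C)C)[N:5]=[N:1][CH2:7]1`.

The step drawn here, read from left to right, is a 1,3-dipolar cycloaddition of a diazo compound to an alkene.

What are the two molecules on the left? The diazo compound is trimethylsilyldiazomethane. Its C3 carries one hydrogen and the silicon of the trimethylsilyl group, and it is doubly bonded to N5, which bears a formal positive charge; the terminal N1 bears a formal negative charge. The alkene is methyl vinyl sulfide. Its C4 carries one hydrogen and the sulfur of the methylthio group, and C7 is a methylene end.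

What stands on the right? A single neutral molecule with a five-membered ring of three carbons and two nitrogens. The ring atoms, in sequence, are C3, N5, N1, C7 and C4.

Which bonds are new, and which are gone? Two bonds form: C3-C4 links the carbon bearing silicon to the carbon bearing sulfur, and N1-C7 links the terminal nitrogen to the methylene end. C3-N5 drops to a single bond, and C4-C7 drops to a single bond. The formal charges on N5 and N1 are gone.

What is new at the substituted carbons? C3 and C4 are stereocentres in the product, each drawn with a defined configuration.

Electronic energies in the gas phase are used throughout; the geometries come from B3LYP-D3(BJ)/def2-SVP and stay the same at both levels; by reaction energy is meant the difference between the separate, relaxed molecules of the two sides. This step's reaction energy reads -27.0 kcal/mol at M06-2X/def2-TZVP and -31.0 kcal/mol at ωB97M-V/def2-TZVP; the shift is -4.0 kcal/mol. Among the 719 steps counted for this class, the shift has its median at -4.3 kcal/mol; -4.9 kcal/mol to -3.6 kcal/mol holds eight of ten; this step, one of those counted, lies inside that span. Given a further step of the class, its reaction energy at M06-2X/def2-TZVP less 4.3 kcal/mol stands for the one at ωB97M-V/def2-TZVP, usually to within 0.7 kcal/mol, that span's farthest reach from its median; it is the shift's spread that the margin measures: how near either level comes to the true value is another matter. For this step the rule yields -27.0 kcal/mol less 4.3 kcal/mol, that is -31.3 kcal/mol, against -31.0 kcal/mol at ωB97M-V/def2-TZVP; the difference, 0.3 kcal/mol, is inside the margin.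

How often such an estimate holds was counted on some computed cases of the class; for further cases it may hold less often.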